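How high is the barrier when one aromatic ring must swing past another about the single bond that joins them, and which of our molecules climbs further? We put two drawings on the board: `CCc1c(Nc2ccc(CC(N)=O)cc2)n[n:5][c:6](-[c:7]2[cH:1]ccc[c:3]2[O:4]C)[c:2]1CC`, case A, and `COc1cc[cH:13][c:15](-[c:14]2[n:8]([CH2:10]c3cccnc3)nn[n:12]2)[c:11]1OC`, case B. We mark the moving part in each, C7-C6 in case A and C14-C15 in case B. In each the step is the passage of two linked aromatic rings through a common plane. Both axes join a benzene ring carrying a methoxy group to a ring containing nitrogen. The source of both geometries and energies is OrbMol v2 (a neural network potential). At the axis the drawings part ways in ring size: case A has a six-membered partner with adjacent nitrogens, and case B has a five-membered partner with four nitrogens.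

We take case A first and walk around its axis with the marker. Next to the axis of case A, C2 bears a methylene carbon, N5 is bare, C3 bears a methoxy group and C1 bears a hydrogen. That methylene carbon belongs to an ethyl group, and a second ethyl group sits on the neighbouring ring carbon. Now we turn the benzene ring and watch the atoms pair up. In the flat form of case A C3 lines up with N5, and C1 with C2. We sketch the angle along the path. The angle between the two ring planes of case A is about 70° in the first minimum, 4° at the transition state and about 90° in the second minimum. The methoxy oxygen carries the label O4, and we follow it towards the bare nitrogen. At the saddle point, where C3 of case A meets N5, O4···N5 is down to 2.50 Å. Now the energy scale goes on the board. Gas-phase electronic energy is meant, counted from the starting form. Up the path we trace a climb of 17.9 kcal/mol to the saddle point for case A. A single starting conformer stands behind each barrier. The end of case A lies at 0.8 kcal/mol against the start, which counts as level. The potential was fitted to ωB97M-V with def2-TZVPD.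

Now we turn to case B, where the methylene carbon leads on to a pyridine ring and a second methoxy group sits beside the first on the benzene ring. Of the four atoms beside the axis of case B, N12 is bare, N8 bears a methylene carbon, C13 bears a hydrogen and C11 bears a methoxy group. Here the substituted flank is a ring nitrogen, where case A has a ring carbon. We run the same turn. At the transition state N8 of case B faces C13 and N12 faces C11. The twist of one ring against the other of case B moves from about 75° through 4° in the transition structure to about 90°. The labels to follow now are H10 on the methylene carbon and H13 on the benzene ring. At the transition state, where N8 of case B meets C13, H10···H13 is down to 2.03 Å. On the same scale we write a saddle point 8.2 kcal/mol above the start for case B. The second minimum of case B sits 3.5 kcal/mol above the first. Each molecule has a single computed saddle point here, and others may exist. With both paths on the board, we set the saddle points side by side. Case A has the higher barrier, 9.7 kcal/mol above that of case B. Before we read anything into that gap, we look at the far ends of the drawings, where case A carries an amino-linked benzene ring with an acetamide arm and case B carries its pyridine ring. These molecules differ in more than the groups next to the axis.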